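A: Read the reactant `C[CH:9](C)/[C:8](N)=[N:3]\[NH:7]N` as drawn. C9 is the central carbon of an isopropyl group and bears two methyl groups. C8 bears an amino group and is double-bonded to N3. N3 is bonded to N7, and N7 bears H7 and a further amino group.

B: And the products?

A: Propane, `C[CH2:9]C`, and `N/[N:7]=[N:3]/[C-:8]=[NH2+]`, drawn with a formal negative charge on C8 and a formal positive charge on its nitrogen. C9-H7 forms, C9-C8 breaks and N7-H7 breaks. The reacting atoms H7, N7, N3, C8 and C9 form a ring of five atoms at the transition state.

B: What would one say from the structures alone?

A: The forecaster reasoned that the carbon-carbon bond to be broken is strong and unpolarised. It reasoned that nitrogen to carbon is a poor pairing for handing over a hydrogen, and that the five-membered ring should force a bent transfer. The forecaster judged the charge-separated product to be high in energy, so it expected a high barrier with C9-C8 substantially stretched. It also expected N7-H7 to be elongated. The forecaster assumed that hydrogen transfer typically outruns heavy-atom cleavage in cyclic fragmentations, so N7-H7 should be further along than C9-C8 at the saddle point.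

The saddle point and the energies are the RGD1 data set's: electronic energies at B3LYP-D3/TZVP in the gas phase, each side as the set optimised it, each molecule on its own. The set assigned the saddle point to this reaction with a trained classifier and reports no path followed from it at a DFT level. Bond orders (Wiberg, IAO basis) and IAO charges are ours, at B3LYP-D3(BJ)/def2-SVP on the set's geometries.

B: How long are the three bonds there?

A: The optimised saddle point has C9-H7 at 1.43 Å and C9-C8 at 2.43 Å and N7-H7 at 1.23 Å at the transition state. On the carbon-carbon distance: the forecast of 2.10 Å for C9-C8 came out 0.33 Å too short. The forecast of 1.30 Å for N7-H7 came out 0.07 Å too long, which counts as a hit.

B: How far has each bond come?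

A: In shares of the bond-order change, C9-C8 stands at 70% of its change in bond order, and N7-H7 stands at 42% of its change in bond order. The new bond to hydrogen completes the set: C9-H7 stands at 41% of its change in bond order.

B: That bears on the pair of breaking bonds.

A: Setting these two side by side, the blind forecast that N7-H7 would be further along than C9-C8 at the transition state does not hold: at the transition state, C9-C8 is further along than N7-H7. The bond orders themselves say that the bond order of N7-H7 at the transition state, 0.52, is larger than that of C9-C8, 0.29.

B: Where does the saddle point stand overall?

A: On average the three forming and breaking bonds stand at 51% of their change in bond order at the transition state, and the saddle point is central.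

B: How high is it?

A: The calculation finds a barrier of 75.9 kcal/mol above the reactant. As for the height, the blind forecast of 52.0 kcal/mol for the barrier came out 23.9 kcal/mol too low.

B: And the two sides?

A: Between them lies a 37.0 kcal/mol reaction energy. For the back reaction that leaves a reverse barrier of 38.9 kcal/mol above the separate products.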